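What happens at the reacting atoms of this step, and how far is its barrier corrected?

The ring of atoms in which the bonds change has six members at the saddle point, in a boat shape, and it comes from this reaction as drawn: `C1CO[B:4]([CH2:1][CH:8]=[CH2:6])O1.FC(F)[CH:7]=[O:9]>>FC(F)[C@@H:7]([CH2:6][CH:8]=[CH2:1])[O:9][B:4]1OCCO1`.

As drawn, from left to right, this step is an allylboration of an aldehyde.

The boron partner is `[CH2:6]=[CH:8][CH2:1][B:4]1OCCO1`. B4 sits in a five-membered ring with two oxygens and an ethylene bridge, and it carries an allyl chain: C1 is the methylene on boron, C8 the middle carbon and C6 the terminal methylene. The aldehyde is `[O:9]=[CH:7]C(F)F`, where C7 carries O9 by a double bond, one hydrogen and a difluoromethyl group.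

Now follow the bonds. C6-C7 forms, joining the terminal carbon of the chain to the aldehyde carbon. B4-O9 forms, and C1-B4 breaks. O9-C7 drops to a single bond, C6-C8 drops to a single bond, and C8-C1 rises to a double bond.

The product is `[CH2:1]=[CH:8][CH2:6][C@@H:7]([O:9][B:4]1OCCO1)C(F)F`: C7 is now a stereocentre bearing hydrogen, the difluoromethyl group, O9 and the allyl chain through C6, and O9 links C7 to boron.

In this class two molecules meet at the saddle point; its barriers here are measured from the separated molecules, at B3LYP-D3(BJ)/def2-SVP, gas phase, on that level's own geometries and harmonic frequencies. To the electronic barrier is added the change in zero-point energy, the energy that a molecule's vibrations keep even at absolute zero. The electronic barrier of this step, 3.6 kcal/mol, becomes 5.4 kcal/mol with zero-point energy: the correction amounts to +1.8 kcal/mol. 56 steps of the class are counted: their median correction is +1.9 kcal/mol, and four of five run from +1.4 kcal/mol to +2.4 kcal/mol; this step's correction lies inside that range. With 1.9 kcal/mol added, the electronic barrier met the barrier with zero-point energy within 0.5 kcal/mol in at least four of five counted steps; the same serves for a further step of the class. 3.6 kcal/mol plus 1.9 kcal/mol makes 5.5 kcal/mol; computed: 5.4 kcal/mol; the gap, 0.1 kcal/mol, lies inside the margin.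

How often such an estimate holds was counted on some computed cases of the class; for further cases it may hold less often.

With the geometries unchanged, a better level, ωB97M-V/def2-TZVP, gives this step an electronic barrier of 10.6 kcal/mol.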